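Let us put both lactones on the board and read them as drawn. The hydroxy member is `O=[C:8]1[O:2][CH2:7][CH:1]1O`, the hydrogen member is `O=[C:8]1[O:2][CH2:7][CH2:1]1`. Each is a ring of four atoms: the carbonyl carbon C8, the ring oxygen O2, the methylene carbon C7 and the carbon C1. The one thing we change is the group on C1, a hydroxy group in one lactone and a hydrogen in the other. C1 is itself a reacting atom. The bond C1-C8 breaks, and the bond C7-O2 breaks, and what leaves is carbon dioxide and an alkene, as in `O=[C:8]1[O:2][CH2:7][CH:1]1O>>O[CH:1]=[CH2:7].O=[C:8]=[O:2]`. The changed group therefore sits directly on one end of a breaking bond, and next to C7 and C8.

What would one say from the drawings alone? The forecaster reasoned that C1 would take on positive character as its bond to the carbonyl carbon stretched. It thought that a lone pair of the hydroxy oxygen should steady that charge. The forecaster expected the enol product to lend some further help at the saddle point. It therefore expected the hydroxy member to have the lower barrier, with a clear gap between the two.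

Before any energy goes on the board, our convention: barriers are counted from the minimum at the reactant end of the path; unless something else is named they are given in electronic energy, in the gas phase, at ωB97M-V/def2-TZVP//B3LYP-D3(BJ)/def2-SVP. On the question of which lactone: the blind forecast that the hydroxy member would have the lower barrier holds: the barrier in electronic energy above the minimum at the reactant end of the path at ωB97M-V/def2-TZVP//B3LYP-D3(BJ)/def2-SVP in the gas phase for the hydroxy member, 42.5 kcal/mol, is lower than that for the hydrogen member, 44.6 kcal/mol. Written as a difference, the barrier in electronic energy above the minimum at the reactant end of the path at ωB97M-V/def2-TZVP//B3LYP-D3(BJ)/def2-SVP in the gas phase of the hydroxy member lies 2.1 kcal/mol below that of the hydrogen member. As for the size of it, the blind forecast of 5.0 kcal/mol for the gap by which the hydroxy member would lie below the other, both barriers taken in electronic energy above the minimum at the reactant end of the path at ωB97M-V/def2-TZVP//B3LYP-D3(BJ)/def2-SVP in the gas phase, came out 2.9 kcal/mol too large.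

Now we look at each transition state, where the reacting atoms form a ring of four atoms. One note on terms: bond orders are Wiberg bond orders in the IAO basis and charges are IAO charges, at B3LYP-D3(BJ)/def2-SVP. The hydroxy group stands on C1. We ask about the bond from that carbon to C8, and the optimised structures say that C1-C8 at the transition state of the hydroxy member, 1.75 Å, is shorter than that bond at the transition state of the hydrogen member, 1.85 Å. Across the ring, C7-O2 at the transition state of the hydroxy member, 2.11 Å, is longer than that bond at the transition state of the hydrogen member, 2.07 Å. Within each member we compare the two breaking bonds: at the transition state of the hydroxy member, C1-C8 is less advanced than C7-O2, and at the transition state of the hydrogen member, C1-C8 is less advanced than C7-O2. Along the path, the transition state is central in both members. Turning to the charges on the substituted carbon, the charge on C1 at the transition state of the hydrogen member, -0.39 e, is more negative than that at the transition state of the hydroxy member, -0.01 e. On its partner, the charge on C8 at the transition state of the hydroxy member, 0.57 e, is more negative than that at the transition state of the hydrogen member, 0.60 e. For the other two ring atoms, the two members are about the same in the charge on C7 and the charge on O2, all at the transition state. At the far end of the path, the reaction energy in electronic energy between the minima at the two ends of the path at ωB97M-V/def2-TZVP//B3LYP-D3(BJ)/def2-SVP in the gas phase for the hydroxy member, -19.0 kcal/mol, is lower than that for the hydrogen member, -11.0 kcal/mol.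

Which distance at the transition state goes with the barrier in this pair?

In this pair the lower barrier in electronic energy above the minimum at the reactant end of the path at ωB97M-V/def2-TZVP//B3LYP-D3(BJ)/def2-SVP in the gas phase goes with the shorter C1-C8 distance at the transition state.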